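Start with what you can read off the drawing: `C[C:6](C)=[N+:1]=[N-:9].CCO[CH:7]=[C:5](C)C>>CCO[CH:7]1[C:6](C)(C)[N:1]=[N:9][C:5]1(C)C`. C6 carries two methyl groups and is joined to N1, which sits between C6 and the terminal nitrogen N9. C5 also carries two methyl groups. Its neighbour C7 carries one hydrogen and an ethoxy group. Partner A is `C[C:6](C)=[N+:1]=[N-:9]`, which bears N1, C6 and N9, and partner B is `CCO[CH:7]=[C:5](C)C`, which bears C5 and C7.

As drawn, from left to right, this step is a 1,3-dipolar cycloaddition of a diazo compound to an alkene.

Which bonds have to change? Two bonds form, C6-C7 and N9-C5. In the drawing, C7-C5 drops to a single bond and C6-N1 drops to a single bond. The product is a ring of five atoms.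

What would you expect from these structures alone? The forecaster reasoned that partner A would act as a nucleophilic dipole and that the ethoxy group would make partner B a poor match for it. It expected wide orbital gaps, and it thought the methyl groups on C5 and C6 would add to the barrier. The forecaster expected C6 to be the nucleophilic end and the oxygen-bearing C7 to be the electrophilic one. It also reasoned that the dimethylated C5 would delay N9-C5. The forecaster concluded that C6-C7 would be further along than N9-C5, with the shorter distance and the larger bond order.

Now go to the saddle point, which has a single imaginary frequency of 470i cm-1. How long are the forming bonds there? The optimised structure has C6-C7 at 2.26 Å and N9-C5 at 2.26 Å at the transition state. The forecast of 2.25 Å for C6-C7 is 0.01 Å shorter than the calculated value and counts as a hit. On the nitrogen side, the forecast of 2.50 Å for N9-C5 is 0.24 Å longer than the calculated value. And where do these two distances finish? You find a C6-C7 distance of 1.56 Å at the product end of the path and an N9-C5 distance of 1.50 Å.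

How far has each bond come? Here you need a definition: by bond order is meant the Wiberg bond order in the IAO basis, by charge the IAO charge, at B3LYP-D3(BJ)/def2-SVP. The calculation finds C6-C7 with a bond order of 0.33 at the transition state and N9-C5 with a bond order of 0.28. The bond order of C6-C7 at the transition state, 0.33, and that of N9-C5, 0.28, are about the same. C6-C7 stands at 35% of its change in bond order at the transition state, and N9-C5 stands at 30% of its change in bond order. The blind forecast that C6-C7 would be further along than N9-C5 at the transition state does not hold: at the transition state, C6-C7 and N9-C5 are about equally far along. What about the bonds inside the partners? At this point you have C6-N1 with a bond order of 1.24 at the transition state, C7-C5 with a bond order of 1.50 and N1-N9 with a bond order of 2.25. So where does the saddle point lie between the two ends? On average the two forming bonds stand at 32% of their change in bond order. The saddle point is early, and the path has a single stage.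

How high is the barrier, then? First the convention: unless the sentence names something else, read every energy as electronic energy at ωB97M-V/def2-TZVP on geometries from B3LYP-D3(BJ)/def2-SVP in the gas phase and every barrier as measured from the complex of the two partners. On that footing you get a 21.6 kcal/mol barrier in electronic energy above the complex of the two partners at ωB97M-V/def2-TZVP//B3LYP-D3(BJ)/def2-SVP in the gas phase. The blind forecast of 23.0 kcal/mol for the barrier in electronic energy above the complex of the two partners at ωB97M-V/def2-TZVP//B3LYP-D3(BJ)/def2-SVP in the gas phase lies 1.4 kcal/mol over the calculated value and counts as a hit.

What does it cost to bend each partner into shape? The electronic distortion energy of partner A at B3LYP-D3(BJ)/def2-SVP in the gas phase, 19.7 kcal/mol, is larger than that of partner B, 10.5 kcal/mol. Against that cost stands an electronic interaction energy of -17.4 kcal/mol between the two distorted partners at the transition state at B3LYP-D3(BJ)/def2-SVP in the gas phase.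

And where does the step finish? The path closes with a reaction energy that comes to -34.6 kcal/mol in electronic energy between the minima at the two ends of the path at ωB97M-V/def2-TZVP//B3LYP-D3(BJ)/def2-SVP in the gas phase.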